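We have one pair of starting structures and two ways to join them: the ketene `O=[C:2]=[C:6](Cl)Cl` and the alkyne `C[C:3]#[C:1]CC#N`. Let us read the atoms off the board. The ketene carries two chlorines on C6, and C2 is its carbonyl carbon, joined to the oxygen. The alkyne has a methyl group on C3 and, on C1, a methylene group that leads on to a cyano group. We call C1 the heavier-group carbon and C3 the lighter-group carbon. What differs between the paths is the pairing of these atoms, and the name of each path says which carbon of the alkyne meets the carbonyl carbon.

On the heavier-group carbon to carbonyl carbon path, drawn as `O=[C:2]=[C:6](Cl)Cl.C[C:3]#[C:1]CC#N>>C[C:3]1=[C:1](CC#N)[C:2](=O)[C:6]1(Cl)Cl`, C2-C1 forms and C6-C3 forms, and the product is `CC1=C(CC#N)C(=O)C1(Cl)Cl`. On the lighter-group carbon to carbonyl carbon path, drawn as `O=[C:2]=[C:6](Cl)Cl.C[C:3]#[C:1]CC#N>>C[C:3]1=[C:1](CC#N)[C:6](Cl)(Cl)[C:2]1=O`, C2-C3 forms and C6-C1 forms, and the product is `C[C:3]1=[C:1](CC#N)[C:6](Cl)(Cl)[C:2]1=O`. Either way a ring of four carbons closes, carrying a ketone and a ring double bond. The two products differ in whether the ketone or the dichlorinated carbon stands next to the ring carbon with the cyano-bearing chain. In both, C6-C2 drops to a single bond and C3-C1 drops to a double bond.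

Three questions now stand on the board. At each transition state, how far has each new bond come? How high is each barrier? And what sets the two transition states apart?

To track the new bonds we need a scale, and here the bond orders are of Wiberg's kind, in the IAO basis, at B3LYP-D3(BJ)/def2-SVP.

We begin with the pairing of C2 with C1. The optimised structure has lengths of 2.89 Å for C6-C3 and 1.83 Å for C2-C1 at the transition state of the heavier-group carbon to carbonyl carbon path. How far have these two bonds travelled? C2-C1 has covered 44% of the way to its product bond order, and C6-C3 has covered 8% of the way to its product bond order.

Now the other pairing, C2 with C3. Here the calculation finds lengths of 2.73 Å for C6-C1 and 1.72 Å for C2-C3 at the transition state of the lighter-group carbon to carbonyl carbon path. We put the same question to these two bonds. C2-C3 has covered 56% of the way to its product bond order, and C6-C1 has covered 14% of the way to its product bond order.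

Next come the energies, and the level is ωB97M-V/def2-TZVP//B3LYP-D3(BJ)/def2-SVP in the gas phase, the energies are given in electronic energy and a barrier is counted from the separated molecules, unless something else is named. Setting the two paths against each other, from the lighter-group carbon to carbonyl carbon path to the heavier-group carbon to carbonyl carbon path the barrier in electronic energy above the separated molecules at ωB97M-V/def2-TZVP//B3LYP-D3(BJ)/def2-SVP in the gas phase goes down by 4.6 kcal/mol, from 18.0 kcal/mol to 13.4 kcal/mol. As for the two paths as rivals, the heavier-group carbon to carbonyl carbon path is favoured over the lighter-group carbon to carbonyl carbon path, of the paths computed.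

Let us go back to the two saddle points, one question at a time. Inside each of them, how do the two new bonds compare in length? C2-C1 at the transition state of the heavier-group carbon to carbonyl carbon path, 1.83 Å, is shorter than C6-C3, 2.89 Å. On the other side of the board, C6-C1 at the transition state of the lighter-group carbon to carbonyl carbon path, 2.73 Å, is longer than C2-C3, 1.72 Å.

And in bond order, which of the two new bonds has come further in each structure? At the transition state of the heavier-group carbon to carbonyl carbon path, C6-C3 is less advanced than C2-C1. Turning to the other pairing, at the transition state of the lighter-group carbon to carbonyl carbon path, C6-C1 is less advanced than C2-C3.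

Where along the reaction coordinate do these saddle points stand? The transition state is early in both paths.

And what of the two four-membered rings as products? The reaction energy in electronic energy between the separate, relaxed molecules of the two sides at ωB97M-V/def2-TZVP//B3LYP-D3(BJ)/def2-SVP in the gas phase on the lighter-group carbon to carbonyl carbon path, -58.5 kcal/mol, and that on the heavier-group carbon to carbonyl carbon path, -59.3 kcal/mol, are about the same.

Beside the barriers we wrote down, we can put a second pair, where the barrier in electronic energy above the separated molecules at B3LYP-D3(BJ)/def2-SVP in the gas phase on the lighter-group carbon to carbonyl carbon path, 10.8 kcal/mol, is higher than that on the heavier-group carbon to carbonyl carbon path, 7.4 kcal/mol.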